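I read the drawing before anything else. The reactant is `[H]/N=[C:2](\[NH2:1])[CH:4](O)[C:7](C)=[CH2:9]`. C4 is the hub. It carries a hydroxyl group, the amidine carbon C2, and the alkene carbon C7. C7 bears a methyl group and is double-bonded to the terminal methylene C9. C2 holds an imine nitrogen on one side and the amino nitrogen N1 on the other. H1 sits on N1.

Now the products: `C[C:7]([CH3:9])=[CH:4]O` and `N=[C:2]=[NH:1]`. I compare the two drawings bond by bond. The former H1 is on C9 in the product, so C9-H1 forms. N1-H1 breaks. C4-C2 breaks, and that gives two molecules. C2-N1 rises to a double bond. C4-C7 rises to a double bond. C7-C9 drops to a single bond. I count the atoms involved: N1, H1, C9, C7, C4, C2. The reacting atoms form a ring of six at the transition state. I commit to that picture: one hydrogen changes partners, one carbon-carbon bond is cut, and three bonds around the ring change their order.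

What is open? How long are the three forming and breaking bonds at the saddle point? How does the carbon-carbon cleavage compare with the hydrogen transfer there? How high is the climb?

Bond orders (Wiberg, IAO basis) and IAO charges are ours, at B3LYP-D3(BJ)/def2-SVP on the geometries of the RGD1 data set. The saddle point and the energies are that set's own: electronic energies at B3LYP-D3/TZVP in the gas phase, each side as the set optimised it, each molecule on its own. The set assigned the saddle point to this reaction with a trained classifier, and it reports no path followed from it at a DFT level.

Geometry comes next. The optimised saddle point has lengths of 1.22 Å for C9-H1 and 1.69 Å for N1-H1 and 1.66 Å for C4-C2 at the transition state. I turn distances into shares of change. For the hydrogen on its new partner, C9-H1 has made 66% of its change in bond order. For the hydrogen on its old partner, N1-H1 has made 74% of its change in bond order. For the cut that separates the fragments, C4-C2 has made 20% of its change in bond order. I set the cleavage against the transfer: at the transition state, C4-C2 is less advanced than C9-H1, and at the transition state, C4-C2 is less advanced than N1-H1. In bond orders, the bond order of C4-C2 at the transition state, 0.75, is larger than that of N1-H1, 0.23.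

What about the ring bonds that only change order? The computed values are a bond order of 1.44 for C2-N1 at the transition state, a bond order of 1.11 for C4-C7 and a bond order of 1.30 for C7-C9.

How evenly do the bonds share the change? The analysis yields a synchronicity of 0.69 at the transition state. Where does the saddle point stand between the two sides? Here on average the three forming and breaking bonds stand at 53% of their change in bond order at the transition state, and the transition state is central.

Now the energies. The calculation gives a 57.4 kcal/mol barrier above the reactant. How do the two sides compare? The computed result is a reaction energy that comes to 19.5 kcal/mol. For the back reaction there is a reverse barrier above the separate products that comes to 37.9 kcal/mol.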